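`CC[C@@H:7]([CH2:2]C(F)F)[O:9][C:4](SC)=[S:8]`

Reading the drawing first. C7 carries an ethyl group, a hydrogen and O9. O9 links it to C4, which holds a doubly bonded S8 and a methylthio group. Next door, C2 carries H2 and a difluoromethyl group.

The whole step as drawn: `CC[C@@H:7]([CH2:2]C(F)F)[O:9][C:4](SC)=[S:8]>>CC/[CH:7]=[CH:2]\C(F)F.CS[C:4](=[O:9])[SH:8]`.

As drawn, from left to right, this step is a Chugaev elimination.

Comparing the two sides: H2 moves from C2 to S8. H2-S8 forms, while H2-C2 and C7-O9 break. C2-C7 rises to a double bond, O9-C4 rises to a double bond and C4-S8 drops to a single bond. At the transition state the reacting atoms form a ring of six atoms.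

From these structures the forecaster reasoned that the fluorines should make H2 more acidic and help its transfer to S8. It expected the same pull to hurt the partial positive charge growing at C7. The ethyl group on C7 should help that charge. The barrier was expected to sit close to that of an ordinary secondary ester of this type, perhaps slightly lowered. The forecaster argued that turning a thiocarbonyl into a carbonyl should be strongly favorable. It expected the new carbon-oxygen double bond, the carbon-carbon pi bond and the sulfur-hydrogen bond to outweigh the bonds lost. The step should therefore run downhill.

Now for actual energies. What follows is electronic energy at ωB97M-V/def2-TZVP on geometries from B3LYP-D3(BJ)/def2-SVP in the gas phase, with each barrier counted from the reactant at its lowest located minimum, wherever nothing else is named.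

The calculation gives a barrier of 42.4 kcal/mol at ωB97M-V/def2-TZVP//B3LYP-D3(BJ)/def2-SVP in the gas phase, in electronic energy, above the reactant at its lowest located minimum. The blind forecast of 33.0 kcal/mol for the barrier in electronic energy above the reactant at its lowest located minimum at ωB97M-V/def2-TZVP//B3LYP-D3(BJ)/def2-SVP in the gas phase lies 9.4 kcal/mol under the calculated value.

The reactant end of the path is a starting point of its own. Here the same saddle point makes a barrier of 38.8 kcal/mol at ωB97M-V/def2-TZVP//B3LYP-D3(BJ)/def2-SVP in the gas phase, in electronic energy, above the minimum at the reactant end of the path.

Next, other levels on the same geometries. One set of structures, the saddle point and the minima on both sides as optimised at B3LYP-D3(BJ)/def2-SVP, gives a barrier in electronic energy above the reactant at its lowest located minimum in the gas phase of 37.6 kcal/mol at B3LYP-D3(BJ)/def2-SVP, 34.3 kcal/mol at B3LYP-D3(BJ)/def2-TZVP, 37.3 kcal/mol at PBE0-D3(BJ)/def2-TZVP and 42.4 kcal/mol at ωB97M-V/def2-TZVP. Against the level that made the geometries, from B3LYP-D3(BJ)/def2-SVP to B3LYP-D3(BJ)/def2-TZVP//B3LYP-D3(BJ)/def2-SVP the barrier, counted from the reactant at its lowest located minimum, falls by 3.3 kcal/mol; both barriers are in electronic energy in the gas phase. From B3LYP-D3(BJ)/def2-SVP to PBE0-D3(BJ)/def2-TZVP//B3LYP-D3(BJ)/def2-SVP the barrier, counted from the reactant at its lowest located minimum, moves by 0.3 kcal/mol: the two values count as about the same; both barriers are in electronic energy in the gas phase.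

Solvent shifts come last. Going from the gas phase to a conductor-like polarizable continuum model of acetonitrile at B3LYP-D3(BJ)/def2-SVP, in electronic energy, moves the barrier, counted from the reactant at its lowest located minimum, by 0.9 kcal/mol: the two values count as about the same. Going from the gas phase to the SMD (solvation model based on density) continuum model of acetonitrile at B3LYP-D3(BJ)/def2-SVP, in electronic energy, moves the barrier, counted from the reactant at its lowest located minimum, by 0.8 kcal/mol: the two values count as about the same. Going from the gas phase to a conductor-like polarizable continuum model of toluene at B3LYP-D3(BJ)/def2-SVP, in electronic energy, moves the barrier, counted from the reactant at its lowest located minimum, by 0.6 kcal/mol: the two values count as about the same. Going from the gas phase to the SMD (solvation model based on density) continuum model of toluene at B3LYP-D3(BJ)/def2-SVP, in electronic energy, moves the barrier, counted from the reactant at its lowest located minimum, by 0.3 kcal/mol: the two values count as about the same.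

Now where the step leads. The step has a reaction energy of 7.8 kcal/mol at B3LYP-D3(BJ)/def2-SVP in the gas phase, in electronic energy, between the minima at the two ends of the path. It also has a reaction energy of 8.0 kcal/mol at ωB97M-V/def2-TZVP//B3LYP-D3(BJ)/def2-SVP in the gas phase, in electronic energy, between the minima at the two ends of the path. The step shows a reaction energy of 15.4 kcal/mol at ωB97M-V/def2-TZVP//B3LYP-D3(BJ)/def2-SVP in the gas phase, in electronic energy, between the separate, relaxed molecules of the two sides. The blind forecast of -9.0 kcal/mol for the reaction energy in electronic energy between the separate, relaxed molecules of the two sides at ωB97M-V/def2-TZVP//B3LYP-D3(BJ)/def2-SVP in the gas phase lies 24.4 kcal/mol under the calculated value.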